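`C[N+:3](=[CH2:1])[N-:7]C(=O)C(F)(F)F.Fc1cc(F)cc([C:2]#[CH:6])c1>>C[N:3]1[CH2:1][CH:6]=[C:2](c2cc(F)cc(F)c2)[N:7]1C(=O)C(F)(F)F`

`COC(=O)[N-:7][N+:3](C)=[CH2:1].Fc1cc(F)cc([C:2]#[CH:6])c1>>COC(=O)[N:7]1[N:3](C)[CH2:1][CH:6]=[C:2]1c1cc(F)cc(F)c1`

Taken from left to right as drawn, each of the two reactions is a 1,3-dipolar cycloaddition of an azomethine imine to an alkyne.

One swap separates the two: the carbonyl carbon on N7 carries a trifluoromethyl group in the trifluoromethyl member and a methoxy group in the methoxy member. Left-hand side, both members: two molecules. One is the azomethine imine, a chain of C1, N3 and N7, with C1 a methylene end double-bonded to N3, N3 carrying a methyl group and the formal plus charge, and N7 carrying the formal minus charge and the acyl group. The other is the alkyne, C2 triple-bonded to C6, with a difluorophenyl ring on C2 and hydrogen on C6. Right-hand side: one neutral molecule with a five-membered ring of N3, C1, C6, C2 and N7. The new bonds are C1-C6 and N7-C2. No bond is lost outright. C1-N3 drops to a single bond. C6-C2 is drawn triple on the left-hand side and double on the right-hand side. Both formal charges are gone. As for the swapped group, on neither side does it stand on an atom whose bonds change, nor next to one: the carbonyl carbon lies between it and N7, in the open chain on the left-hand side and on the ring nitrogen on the right-hand side.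

Either member's reaction energy is a difference between the separate, relaxed molecules of the two sides: right-hand side less left-hand side; lower means further towards the negative; at 1.0 kcal/mol or less apart, two reaction energies are too close to call; structures are not part of the comparison: reactants and products are those of B3LYP-D3(BJ)/def2-SVP, and so are the harmonic frequencies; only the kind of energy changes; level and medium stay B3LYP-D3(BJ)/def2-SVP and the gas phase; a molecule's zero-point-corrected energy takes in, beside the electronic energy, the energy that its harmonic vibrations keep at absolute zero.

Taken in electronic energy, the reaction energy is -59.9 kcal/mol in the trifluoromethyl member's case and -66.8 kcal/mol in the methoxy member's: the methoxy member is lower in reaction energy by 6.9 kcal/mol.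

In the zero-point-corrected energy, -55.9 kcal/mol is computed as the reaction energy of the trifluoromethyl member, -62.8 kcal/mol as that of the methoxy member; the difference comes to 6.9 kcal/mol, and the lower value belongs to the methoxy member.

The difference, the methoxy member's reaction energy less the trifluoromethyl member's, is what a formal exchange would cost or give: the methoxy member's reaction forwards together with the trifluoromethyl member's backwards.

The trifluoromethyl member's reaction energy shifts by +4.0 kcal/mol between electronic energy and the zero-point-corrected energy; the methoxy member's shifts by +4.0 kcal/mol; the difference is -6.9 kcal/mol both times: unchanged to the tenth.

Within the class (263 counted pairs from 257 reactions), signs aside, the median is 4.4 kcal/mol for a reaction energy's shift and 0.1 kcal/mol for a difference's change, and 0.3 kcal/mol bounds the change in eight pairs out of ten; 197 pairs can be ranked in electronic energy, and in the zero-point-corrected energy the ranking is unchanged in 194, reversed in none and lost, as too close, in 3; this pair was itself counted for the class.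

For one more pair from the class, take the difference as it stands in electronic energy and use that value in the zero-point-corrected energy: eight pairs out of ten stay within 0.3 kcal/mol; the ranking is kept in 194 of 197 ranked pairs; single reaction energies are shifted at least twice as much, 4.4 kcal/mol against 0.1 kcal/mol in the median; whether the harmonic treatment is right in itself, these counts do not say.

In this pair the difference is the same to the tenth at both settings, within the rule's 0.3 kcal/mol; the ranking is the same both times: the methoxy member lies lower in electronic energy and in the zero-point-corrected energy.

How often such an estimate holds was counted on some computed cases of the class; for further cases it may hold less often.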